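`COC[c:12]1c[c:11]([O:3][CH2:9][CH:2]=[CH2:8])[cH:1][cH:5][cH:7]1>>COC[C:12]1=C[C:11](=[O:3])[C@@H:1]([CH2:8][CH:2]=[CH2:9])[CH:5]=[CH:7]1`

As drawn, an allyl aryl ether with a methoxymethyl group on the benzene ring turns into a cyclohexadienone that carries the allyl group on a ring carbon next to the carbonyl group. One bond forms, C1-C8, and one breaks, O3-C9. The double bond of the allyl group changes its place, and the ring keeps two double bonds.

Reactant end of the path, transition state, product end: in that order, the Wiberg orders (IAO basis, at B3LYP-D3(BJ)/def2-SVP) of the bonds that change: C1-C8 0.00, 0.37, 0.94; O3-C9 0.95, 0.30, 0.01; C11-O3 1.06, 1.44, 1.79; C9-C2 1.02, 1.51, 1.96; C1-C11 1.35, 1.18, 0.95; C2-C8 1.97, 1.43, 1.03; C1-C5 1.46, 1.26, 1.03; C5-C7 1.42, 1.59, 1.82; C7-C12 1.41, 1.24, 1.10.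

O3-C9 joins the ether oxygen to the methylene carbon of the allyl group, and C1-C8 joins a ring carbon beside the oxygen-bearing carbon to the terminal carbon of the allyl group. In the calculation, among the bonds that form or break the one furthest along at the transition state is O3-C9, which breaks, at 69% of its change in bond order; the one least far along is C1-C8, which forms, at 39%.

In the mode that belongs to the single imaginary frequency of 386i cm-1 at the transition state, C1-C8 and O3-C9 share the stretching of the two forming and breaking bonds about evenly: 50% and 50%.

Again reactant end, transition state, product end of the path: the labelled atoms' IAO charges, at B3LYP-D3(BJ)/def2-SVP, in e: C1 -0.18, -0.16, -0.15; C11 0.20, 0.27, 0.35; O3 -0.33, -0.45, -0.42; C9 -0.04, -0.15, -0.29; C2 -0.13, -0.16, -0.11; C8 -0.29, -0.20, -0.22; C5 -0.13, -0.13, -0.10; C7 -0.17, -0.16, -0.17; C12 0.00, 0.00, 0.03.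

O3 is the ether oxygen, which is drawn as the carbonyl oxygen in the dienone. C9 is its methylene neighbour, which is drawn as the terminal alkene carbon in the dienone. The computed charges show that among the labelled atoms O3 and C9 have become more negative on the way to the transition state, by 0.12 e and 0.11 e, more than any other.

Of the whole shift in charge on the labelled atoms about half lies before the transition state.

Added up over the changing bonds that end at one atom, the Wiberg orders at the reactant end of the path, at the transition state and at the product end come to: O3 (O3-C9 and C11-O3): 2.01, 1.74, 1.80, at the transition state neither lowest nor highest by as much as 0.10; C9 (O3-C9 and C9-C2): 1.97, 1.81, 1.97, lowest at the transition state.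

For the chair transition state, in which O3-C9 and C1-C8 are two sides of a six-membered ring, the calculation gives a barrier of 40.0 kcal/mol in electronic energy above the reactant at its lowest located minimum at ωB97M-V/def2-TZVP//B3LYP-D3(BJ)/def2-SVP in the gas phase.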